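The ring of atoms in which the bonds change lies in this reaction: `C[C:6](O)([OH:7])[C@H:1](C)[C:9]#N>>C[C@@:6](O)([C:9]#N)[C@@H:1](C)[OH:7]`. What changes in this step is this: a carbon-carbon bond forms, a carbon-oxygen bond forms, a carbon-carbon bond breaks and a carbon-oxygen bond breaks; the class of this step holds steps that start from one molecule, taken from two public data sets and computed anew, that share one pattern of such changes with it. Of a structure only the changing bonds, and which of them have an atom in common, decide on membership; 10 non-hydrogen atoms is the largest member's size.

Which atoms make up that ring? At the saddle point the reacting atoms form a ring of four: C1, C9, C6 and O7. Each side of that ring is one of the bonds that change.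

What stands at these atoms in the reactant? The reactant is an open chain, a geminal diol that also carries a nitrile. C6 bears a methyl group and two hydroxyl groups, one of them the hydroxyl group of O7, and it is bonded to C1. C1 bears a hydrogen, a methyl group and the cyano group, which is attached through C9, and C9 is triply bonded to its nitrogen.

Which bonds change? C1-C9 breaks and C6-O7 breaks. C6-C9 forms and C1-O7 forms.

What is new in the product? It is a cyanohydrin. C6 now bears the cyano group in place of the hydroxyl group of O7, which gives it four different groups, and C1 bears that hydroxyl group in place of the cyano group.

The two barriers told here count from the minimum at the reactant end of the path; in this class one molecule passes through the saddle point; all at B3LYP-D3(BJ)/def2-SVP in the gas phase, the geometries and harmonic frequencies too. At absolute zero the vibrations still hold energy, the zero-point energy; its change up to the saddle point corrects the electronic barrier. The electronic barrier of this step, 92.9 kcal/mol, becomes 89.6 kcal/mol with zero-point energy: the correction amounts to -3.3 kcal/mol. Among 92 steps of this class the correction runs from -5.2 kcal/mol to -3.1 kcal/mol in four cases of five, with -4.3 kcal/mol as its median; the step told here lies inside that range. With 4.3 kcal/mol taken off, the electronic barrier met the barrier with zero-point energy within 1.2 kcal/mol in at least four of five counted steps; the same serves for a further step of the class. What the median correction gives here, 88.6 kcal/mol, misses the computed 89.6 kcal/mol by 1.0 kcal/mol: inside the margin.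

How often such an estimate holds was counted on some computed cases of the class; for further cases it may hold less often.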